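Let me take the step as drawn: `Fc1ccc(C[C:1]#[CH:3])cc1.C[S:7][OH:8]>>C[S@@:7]([C:1](Cc1ccc(F)cc1)=[CH2:3])=[O:8]`. Three bonds decide it. C3-H8 has to form. C1-S7 has to form. O8-H8 has to break.

I read the atoms off the structures. On the left, C3 is the terminal alkyne carbon and carries one hydrogen. C1 is its inner neighbour and carries a methylene group linked to a para-fluorophenyl ring. C1 and C3 share a triple bond on the left and a double bond on the right. In the other molecule, S7 bears a methyl group and O8, and O8 bears H8. On the right, the former H8 is bonded to C3, which now has two hydrogens. S7 is bonded to C1 and keeps its methyl group and O8, with S7-O8 going from a single to a double bond. The sulfur goes to the inner carbon, the hydrogen to the terminal one.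

As drawn, from left to right, this step is a syn addition of a sulfenic acid to an alkyne over five centres, giving the vinyl sulfoxide.

Now my questions. How high is the saddle point of this step? Is that one number, or does it move with the level of theory? And where does the step end?

One convention comes first: here the level is ωB97M-V/def2-TZVP//B3LYP-D3(BJ)/def2-SVP in the gas phase, energies are told in electronic energy and a barrier is measured from the separated molecules, save where something else is named. For this saddle point, the calculation finds a barrier of 10.0 kcal/mol above the separated molecules, in electronic energy at ωB97M-V/def2-TZVP//B3LYP-D3(BJ)/def2-SVP in the gas phase.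

That answers for one level. Now I hold the structures still and change only the way their energies are evaluated. Keeping the structures of the saddle point and of the minima on both sides as B3LYP-D3(BJ)/def2-SVP gave them, the barrier in electronic energy above the separated molecules in the gas phase is 3.7 kcal/mol at B3LYP-D3(BJ)/def2-SVP, 13.3 kcal/mol at B3LYP/6-31G(d), 3.7 kcal/mol at B3LYP-D3(BJ)/6-31G(d), 8.7 kcal/mol at ωB97X-D/def2-SVP and 10.0 kcal/mol at ωB97M-V/def2-TZVP.

Next I take each shift on its own, against the level that produced the geometries. To begin with, going from B3LYP-D3(BJ)/def2-SVP to B3LYP/6-31G(d)//B3LYP-D3(BJ)/def2-SVP, in electronic energy in the gas phase, raises the barrier, counted from the separated molecules, by 9.6 kcal/mol. Next, going from B3LYP-D3(BJ)/def2-SVP to B3LYP-D3(BJ)/6-31G(d)//B3LYP-D3(BJ)/def2-SVP, in electronic energy in the gas phase, moves the barrier, counted from the separated molecules, by 0.0 kcal/mol: the two values count as about the same. And then, going from B3LYP-D3(BJ)/def2-SVP to ωB97X-D/def2-SVP//B3LYP-D3(BJ)/def2-SVP, in electronic energy in the gas phase, raises the barrier, counted from the separated molecules, by 5.0 kcal/mol.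

One question is left: where does the step lead? On the right stands the vinyl sulfoxide.

The path shows a reaction energy of -16.8 kcal/mol between the minima at the two ends of the path, in electronic energy at B3LYP-D3(BJ)/def2-SVP in the gas phase.

The path shows a reaction energy of -23.5 kcal/mol between the minima at the two ends of the path, in electronic energy at ωB97M-V/def2-TZVP//B3LYP-D3(BJ)/def2-SVP in the gas phase.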